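Student: When somebody quotes "the barrier" of this cycloaddition, which number do they mean?

Tutor: Look at the structures before any number. The diene `[CH2:3]=[CH:7]/[CH:1]=[CH:6]/C#N` carries a cyano group on C6, and its other terminus, C3, is a plain methylene end. In the alkene partner `[CH2:4]=[CH:5]C(=O)C(F)(F)F` the trifluoroacetyl group sits on C5, next to the methylene carbon C4. C3-C4 forms and C6-C5 forms, so a six-membered ring closes, and in the product `N#C[C@@H:6]1[CH:1]=[CH:7][CH2:3][CH2:4][C@H:5]1C(=O)C(F)(F)F` the cyano group and the trifluoroacetyl group stand on neighbouring ring carbons. C3-C7 drops to a single bond, C1-C6 drops to a single bond, C4-C5 drops to a single bond, and C7-C1 rises to a double bond.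

The forecaster reasoned that both partners bear withdrawing groups, so that the frontier orbital gap should be wide and the addition sluggish. It also expected the exo approach to cost something extra. For the reaction energy, the forecaster argued that trading two pi bonds for two sigma bonds should release a great deal of energy, and that the lost conjugation of both substituents would trim the gain.

Now to the energies, where a convention is needed: barriers are counted from the separated molecules; unless something else is named they are given in electronic energy, in the gas phase, at ωB97M-V/def2-TZVP//B3LYP-D3(BJ)/def2-SVP. The transition state computed for this step is the exo one; the endo one lies lower in energy. For this saddle point the calculation gives a barrier of 16.7 kcal/mol in electronic energy above the separated molecules at ωB97M-V/def2-TZVP//B3LYP-D3(BJ)/def2-SVP in the gas phase. On the height of the climb, the blind forecast of 22.0 kcal/mol for the barrier in electronic energy above the separated molecules at ωB97M-V/def2-TZVP//B3LYP-D3(BJ)/def2-SVP in the gas phase was 5.3 kcal/mol too high. The product side comes out with a -42.9 kcal/mol reaction energy in electronic energy between the separate, relaxed molecules of the two sides at ωB97M-V/def2-TZVP//B3LYP-D3(BJ)/def2-SVP in the gas phase. The blind forecast of -40.0 kcal/mol for the reaction energy in electronic energy between the separate, relaxed molecules of the two sides at ωB97M-V/def2-TZVP//B3LYP-D3(BJ)/def2-SVP in the gas phase was 2.9 kcal/mol too high.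

That is one answer to your question, and the same saddle point has others. Start with the kind of energy. Zero-point energy is the vibrational energy that a molecule keeps even in its lowest vibrational state. Including it yields a barrier of 18.7 kcal/mol in electronic energy with zero-point energy above the separated molecules at ωB97M-V/def2-TZVP//B3LYP-D3(BJ)/def2-SVP in the gas phase. The next kind is a barrier of 17.8 kcal/mol in enthalpy above the separated molecules at ωB97M-V/def2-TZVP//B3LYP-D3(BJ)/def2-SVP in the gas phase. Then comes the free energy, where the step is of another size: going from electronic energy to free energy (harmonic, 1 atm) at B3LYP-D3(BJ)/def2-SVP in the gas phase raises the barrier, counted from the separated molecules, by 15.5 kcal/mol. With the harmonic treatment the result is a barrier of 32.3 kcal/mol in free energy (harmonic, 1 atm) above the separated molecules at ωB97M-V/def2-TZVP//B3LYP-D3(BJ)/def2-SVP in the gas phase. Treating the low modes differently and changing the standard state leads to a barrier of 31.1 kcal/mol in free energy (low modes after Grimme, 1 M) above the separated molecules at ωB97M-V/def2-TZVP//B3LYP-D3(BJ)/def2-SVP in the gas phase.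

The second choice is the starting point of the count. With the other starting point, the same saddle point has a barrier of 17.8 kcal/mol in electronic energy above the complex of the two partners at ωB97M-V/def2-TZVP//B3LYP-D3(BJ)/def2-SVP in the gas phase, and in free energy it has a barrier of 21.0 kcal/mol in free energy (low modes after Grimme, 1 M) above the complex of the two partners at ωB97M-V/def2-TZVP//B3LYP-D3(BJ)/def2-SVP in the gas phase.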